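Let us begin with what sits on the reacting atoms in `C[CH2:8][OH:1].c1coc([C:7](C2CC2)=[O:6])c1>>C[CH:8]=[O:1].c1coc([C@@H:7](C2CC2)[OH:6])c1`. On the left, C8 carries a methyl group, the oxygen O1 and the hydrogen H8, and O1 carries H1. C7 carries a cyclopropyl group, a five-membered ring with one oxygen in it, and O6. On the right, the former H8 stands on C7 and the former H1 stands on O6. We read two new bonds off the drawing, H8-C7 and H1-O6, and two that are lost, H8-C8 and O1-H1. C8-O1 rises to a double bond, and C7-O6 drops to a single bond. As drawn, from left to right, this step is an uncatalysed transfer of two hydrogens from an alcohol to a carbonyl group.

We have two open questions on the board. How high is the saddle point between these two sides, and how much does that number differ from one level to another? We start with the level that supplies the structures: the saddle point and the minima on both sides are optimised at B3LYP-D3(BJ)/def2-SVP, and every other level we discuss is a single point on those same structures. Here the level is B3LYP-D3(BJ)/def2-SVP in the gas phase, energies are told in electronic energy and a barrier is measured from the separated molecules, save where something else is named. For the saddle point the calculation finds a barrier that comes to 23.2 kcal/mol in electronic energy above the separated molecules at B3LYP-D3(BJ)/def2-SVP in the gas phase. Beside it on the board we write a 10.7 kcal/mol reaction energy in electronic energy between the separate, relaxed molecules of the two sides at B3LYP-D3(BJ)/def2-SVP in the gas phase.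

Our next level keeps the basis set and leaves out the dispersion term. The single point there yields a barrier that comes to 29.7 kcal/mol in electronic energy above the separated molecules at B3LYP/def2-SVP//B3LYP-D3(BJ)/def2-SVP in the gas phase. For the two sides we note a 12.4 kcal/mol reaction energy in electronic energy between the separate, relaxed molecules of the two sides at B3LYP/def2-SVP//B3LYP-D3(BJ)/def2-SVP in the gas phase. At B3LYP-D3(BJ)/def2-SVP, in electronic energy, the D3(BJ) dispersion term lowers the barrier, counted from the separated molecules, by 6.5 kcal/mol.

Now we change both the functional and the basis set. What does M06-2X/6-31G(d) give us for the same structures? Its single points yield a barrier that comes to 29.5 kcal/mol in electronic energy above the separated molecules at M06-2X/6-31G(d)//B3LYP-D3(BJ)/def2-SVP in the gas phase. The two sides now stand at a 10.0 kcal/mol reaction energy in electronic energy between the separate, relaxed molecules of the two sides at M06-2X/6-31G(d)//B3LYP-D3(BJ)/def2-SVP in the gas phase. Going from B3LYP-D3(BJ)/def2-SVP to M06-2X/6-31G(d)//B3LYP-D3(BJ)/def2-SVP, in electronic energy in the gas phase, raises the barrier, counted from the separated molecules, by 6.3 kcal/mol.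

One level remains on our list, with another functional and another basis set again. What does ωB97X-D/def2-TZVP give? We write down a barrier that comes to 30.8 kcal/mol in electronic energy above the separated molecules at ωB97X-D/def2-TZVP//B3LYP-D3(BJ)/def2-SVP in the gas phase. Under it goes a 9.2 kcal/mol reaction energy in electronic energy between the separate, relaxed molecules of the two sides at ωB97X-D/def2-TZVP//B3LYP-D3(BJ)/def2-SVP in the gas phase. Going from B3LYP-D3(BJ)/def2-SVP to ωB97X-D/def2-TZVP//B3LYP-D3(BJ)/def2-SVP, in electronic energy in the gas phase, raises the barrier, counted from the separated molecules, by 7.6 kcal/mol.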